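`CCC[C:7](=[O:9])[CH:4]=[C:3]=[O:2].[CH:6]#[CH:8]>>CCC[c:7]1[o:9][cH:6][cH:8][c:3](=[O:2])[cH:4]1`

`CC(=O)OC[C:7](=[O:9])[CH:4]=[C:3]=[O:2].[CH:6]#[CH:8]>>CC(=O)OC[c:7]1[o:9][cH:6][cH:8][c:3](=[O:2])[cH:4]1`

Read from left to right, both reactions drawn here are of one class: each is a [4+2] cycloaddition of an alpha-oxoketene with an alkyne to a 4H-pyran-4-one.

One group separates the two drawings: the substituent on C7 is a propyl group in the propyl member and an acetoxymethyl group, a methylene carrying an acetate ester through its oxygen, in the acetoxymethyl member. Everything else is shared. In both members one partner is an alpha-oxoketene: the ketene carbon C3 is double-bonded to O2 and to C4, and C4 carries one hydrogen and is joined to the carbonyl carbon C7, which holds O9. The other partner is ethyne, with C6 and C8 joined by a triple bond and each bearing one hydrogen. Two bonds form, O9-C6 and C3-C8, and none breaks. O9-C7 and C4-C3 each drop to a single bond, C7-C4 rises to a double bond, and C6-C8 drops to a double bond. The changed group stands on C7, which forms no new bond and is the direct neighbour of O9, one end of the new O9-C6 bond. Each product holds a six-membered ring containing one oxygen. Round that ring, O9 is bonded to C6, C6 to C8, C8 to C3, C3 to C4, C4 to C7 and C7 to O9; O2 stays on C3 as a carbonyl oxygen, and the propyl or acetoxymethyl group stays on C7.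

Every barrier below is computed at B3LYP-D3(BJ)/def2-SVP in the gas phase; the zero of both barriers is the separated molecules; two barriers that lie 1.0 kcal/mol or less apart count as too close to call; one set of geometries, from B3LYP-D3(BJ)/def2-SVP, serves both kinds of energy, and the harmonic frequencies come from there too; the free energies are for 298.15 K, each molecule taken as an ideal gas at 1 atm; two freely moving molecules have become one body at the saddle point, which trades translation and rotation for vibration, and the free energy counts this trade where the electronic energy does not.

In electronic energy the calculation gives 14.3 kcal/mol for the propyl member and 15.9 kcal/mol for the acetoxymethyl member: the two lie 1.6 kcal/mol apart, and the propyl member has the lower barrier.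

In free energy, the propyl member has a barrier of 26.2 kcal/mol and the acetoxymethyl member one of 26.8 kcal/mol: the two lie 0.6 kcal/mol apart, too close to call.

From electronic energy to free energy the propyl member's barrier moves by +11.9 kcal/mol and the acetoxymethyl member's by +10.9 kcal/mol; with its sign, as the acetoxymethyl member's barrier less the propyl member's, the gap reads +1.6 kcal/mol and then +0.6 kcal/mol: a move of 1.0 kcal/mol.

With 299 pairs of 216 reactions of this class counted, by size, the median move is 12.7 kcal/mol for a barrier and 0.5 kcal/mol for a gap, and eight gaps of ten move by 0.8 kcal/mol or less; 196 of the pairs have a gap that is called in electronic energy: in free energy the order is kept in 170 of these, turned round in none and too close to call in 26; this pair is one of those counted.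

Where a further pair of the class comes in, the estimate of the gap in free energy is the gap in electronic energy, to within 0.8 kcal/mol in eight cases of ten; the barriers themselves move at least twice as far: 12.7 kcal/mol in the median against 0.5 kcal/mol; these numbers are on the change of the kind of energy alone, not on how true the harmonic treatment is.

The gap of this pair moves by 1.0 kcal/mol, which lies beyond the 0.8 kcal/mol of eight in ten; the order of the two is called in electronic energy and too close to call in free energy.

How often such an estimate holds was counted on some computed cases of the class; for further cases it may hold less often.

Outside that comparison, on the same geometries, the more reliable ωB97M-V/def2-TZVP gives electronic barriers of 22.2 kcal/mol for the propyl member and 22.5 kcal/mol for the acetoxymethyl member. By those values the two barriers are too close to rank.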